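`COC/[CH:3]=[CH:8]/[CH2:7][O:1][CH:2]=[CH2:5]`

C5-C3 forms and O1-C7 breaks: one carbon-carbon bond gained, one carbon-oxygen bond lost. In the same step the double bonds move over: C2-O1 rises to a double bond and C7-C8 rises to a double bond, and alongside these C5-C2 drops to a single bond and C8-C3 drops to a single bond.

The starting material is `C=COC/C=C/COC`, or with its atoms labelled, `COC/[CH:3]=[CH:8]/[CH2:7][O:1][CH:2]=[CH2:5]`. Read it from the left: a methoxy group, a carbon with two hydrogens, the double bond between C3 and C8, then C7 with two hydrogens, then O1, and at the far end the vinyl group made of C2 and C5, with C5 as its methylene end. O1 joins that vinyl group to the rest of the chain. The one substituent on the reacting atoms is the methoxymethyl group on C3. C3, C8 and C2 each carry one hydrogen, C7 and C5 carry two each, and O1 has just its two carbons. The six atoms O1, C2, C5, C3, C8 and C7 make up the ring of reacting atoms at the transition state, and that ring has a boat shape.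

The product is `C=C[C@@H](CC=O)COC`, labelled `COC[C@H:3]([CH2:5][CH:2]=[O:1])[CH:8]=[CH2:7]`: an aldehyde with a vinyl group on its chain. O1 ends up as the aldehyde oxygen on C2, and C2 keeps its one hydrogen. C5 is now the link between the aldehyde carbon and C3. C3 is the branch point: it carries its hydrogen, the methoxymethyl group, which stays where it was, the chain through C5 to the aldehyde, and C8. C8 and C7 are now the vinyl group, with C7 as its methylene end. The methoxy oxygen and its methyl group take part in no bond change. Both molecules are open chains, with no ring as drawn.

A card of this reaction's class is counted over 54 reactions that we have computed ourselves, each with a path that joins its two ends; each is, as drawn, a Claisen-type [3,3]-sigmatropic rearrangement of an allyl vinyl or allyl aryl ether, sulfide or amine; all of them are computed here along the path that passes through a boat-shaped saddle point, start from a 6-substituted allyl vinyl ether, and vary in the (E) group on the end carbon of the allyl part. A barrier counts from the minimum at the reactant end of the path; all energies are electronic, at ωB97M-V/def2-TZVP//B3LYP-D3(BJ)/def2-SVP in the gas phase. On the card the middle eight tenths of the barriers run from 35.6 kcal/mol to 38.0 kcal/mol, around a median of 37.1 kcal/mol. How far such an estimate carries, the members show: left out in turn and given the median of the others, they are missed by 0.7 kcal/mol on the mean; for 93% of them the estimate lies within two kcal/mol. The card's estimate for this reaction, made without it, comes to 37.1 kcal/mol. Computed for this reaction itself, the barrier is 37.4 kcal/mol. That lies inside the span of the card's middle eight tenths. At 0.3 kcal/mol too low, the estimate's miss is smaller than the card's mean error of 0.7 kcal/mol. At the saddle point, C5-C3: between 2.40 Å and 2.48 Å in eight of ten of the card's reactions, 2.45 Å by the card's estimate, 2.41 Å in the calculation; O1-C7: between 1.98 Å and 2.08 Å in eight of ten of the card's reactions, 2.03 Å by the card's estimate, 1.99 Å in the calculation. Judged by how far the bond changes have come, the transition state is central.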